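What has to be made in `CCC(=O)[C:4]#[N+:8][S-:5].N#CC[N:2]=[CH2:7]>>CCC(=O)[C:4]1=[N:8][S:5][N:2](CC#N)[CH2:7]1`? Two bonds form, C4-C7 and S5-N2, and the drawing marks none as broken. A reader has to know first what carries them. C4 is the carbon of the triple bond to N8, and it bears the carbonyl group. S5 stands on N8 at the far end of that chain, with a formal negative charge beside the formal positive charge of N8. In the second molecule, C7 is the methylene end of the double bond to N2, and N2 bears the cyanomethyl group. C7-N2 drops to a single bond. C4-N8 is drawn triple on the left and double on the right. The two formal charges are gone from the product, whose ring has five members: C4, N8, S5, N2 and C7.

The step drawn here, read from left to right, is a 1,3-dipolar cycloaddition of a nitrile sulfide to an imine. This way round is one of two ways in which these two partners could add; calculation alone does not settle which way such partners take in an experiment.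

The structures leave the energies open. The saddle point and the minima on both sides were optimised at B3LYP-D3(BJ)/def2-SVP, and each other level below is a single point on those geometries. How high does the saddle point stand over the separated molecules? What energy lies between the two sides? And how far does each figure differ from one level to the next?

Energies are given in electronic energy at B3LYP-D3(BJ)/def2-SVP in the gas phase and a barrier is counted from the separated molecules, unless something else is named. On that footing, the first answer is a barrier that comes to 4.3 kcal/mol above the separated molecules, in electronic energy at B3LYP-D3(BJ)/def2-SVP in the gas phase. The second answer is a reaction energy that comes to -35.2 kcal/mol between the separate, relaxed molecules of the two sides, in electronic energy at B3LYP-D3(BJ)/def2-SVP in the gas phase.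

Does that first figure belong to the saddle point alone, or also to the level? The structures are silent on that, and the same geometries go to another functional. The single point there returns a barrier that comes to 8.7 kcal/mol above the separated molecules, in electronic energy at M06-2X/6-31G(d)//B3LYP-D3(BJ)/def2-SVP in the gas phase. What does that amount to against the starting figure? With B3LYP-D3(BJ)/def2-SVP as the reference, M06-2X/6-31G(d)//B3LYP-D3(BJ)/def2-SVP gives a barrier, counted from the separated molecules, that is 4.4 kcal/mol higher, in electronic energy in the gas phase. And the two sides? The same single points carry a reaction energy that comes to -41.0 kcal/mol between the separate, relaxed molecules of the two sides, in electronic energy at M06-2X/6-31G(d)//B3LYP-D3(BJ)/def2-SVP in the gas phase.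

Does the basis set matter for this saddle point? The sceptic keeps the same functional, exchanges the basis set and asks again. The calculation now returns a barrier that comes to 11.3 kcal/mol above the separated molecules, in electronic energy at M06-2X/def2-TZVP//B3LYP-D3(BJ)/def2-SVP in the gas phase. How far is that from the starting figure? With B3LYP-D3(BJ)/def2-SVP as the reference, M06-2X/def2-TZVP//B3LYP-D3(BJ)/def2-SVP gives a barrier, counted from the separated molecules, that is 7.0 kcal/mol higher, in electronic energy in the gas phase. For the two sides, the figure is a reaction energy that comes to -39.6 kcal/mol between the separate, relaxed molecules of the two sides, in electronic energy at M06-2X/def2-TZVP//B3LYP-D3(BJ)/def2-SVP in the gas phase.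

One functional remains, and it comes with the basis set of the geometry's own level. Its single point returns a barrier that comes to 8.9 kcal/mol above the separated molecules, in electronic energy at ωB97X-D/def2-SVP//B3LYP-D3(BJ)/def2-SVP in the gas phase. Its two sides give a reaction energy that comes to -41.8 kcal/mol between the separate, relaxed molecules of the two sides, in electronic energy at ωB97X-D/def2-SVP//B3LYP-D3(BJ)/def2-SVP in the gas phase. The last thing to ask is the distance from the starting figure. With B3LYP-D3(BJ)/def2-SVP as the reference, ωB97X-D/def2-SVP//B3LYP-D3(BJ)/def2-SVP gives a barrier, counted from the separated molecules, that is 4.6 kcal/mol higher, in electronic energy in the gas phase.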